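`FC(F)(F)[C:4]([CH:9]=[C:3]=[O:5])=[O:7].C[C:8]#[CH:2]`

The bonds to be made are O7-C8 and C3-C2, in `FC(F)(F)[C:4]([CH:9]=[C:3]=[O:5])=[O:7].C[C:8]#[CH:2]>>C[c:8]1[o:7][c:4](C(F)(F)F)[cH:9][c:3](=[O:5])[cH:2]1`.

As drawn, from left to right, this step is a [4+2] cycloaddition of an alpha-oxoketene with an alkyne to a 4H-pyran-4-one.

What does the four-atom side of the new ring bring? The ketene partner holds the chain O7, C4, C9, C3. C4 is a ketone carbon: it carries O7 by a double bond and bears the trifluoromethyl group. C9 bears one hydrogen, with a single bond to C4 and a double bond to C3. C3 is the ketene carbon, doubly bonded to C9 on one side and to O5 on the other.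

What does the two-atom side bring? The other reactant is propyne. C8 and C2 share its triple bond; C8 bears the methyl group, and C2 bears the terminal hydrogen.

Which end meets which? As drawn, the oxygen end of the chain, O7, meets the methyl-bearing carbon C8. The ketene end of the chain, C3, meets the hydrogen-bearing carbon C2.

What becomes of the bonds already there? Nothing is lost outright, and no atom leaves either molecule. C4-C9 rises to a double bond. O7-C4 drops to a single bond, and so does C9-C3. The triple bond C8-C2 becomes a double bond.

What is new in the product? O7-C8 and C3-C2 close a six-membered ring with one oxygen in it. O7 now lies between C4, with its trifluoromethyl group, and C8, with its methyl group, and C3 bears O5 as the ring's carbonyl oxygen.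

Both barriers count from the separated molecules, at B3LYP-D3(BJ)/def2-SVP in the gas phase, with geometries and harmonic frequencies of that level; in this class two molecules meet at the saddle point.

Added here is the change in zero-point energy, the energy that a molecule's vibrations keep even at absolute zero.

In electronic energy 9.8 kcal/mol, with zero-point energy 10.7 kcal/mol: this reaction's correction comes to +0.9 kcal/mol.

239 reactions of the class are counted: their median correction is +1.0 kcal/mol, and four of five run from +0.7 kcal/mol to +1.3 kcal/mol.

A margin of 0.3 kcal/mol around the electronic barrier plus 1.0 kcal/mol took in at least four in five of these reactions: keep it for a further reaction.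

9.8 kcal/mol plus 1.0 kcal/mol makes 10.8 kcal/mol; computed: 10.7 kcal/mol; the gap, 0.1 kcal/mol, lies inside the margin. On the same geometries the more reliable ωB97M-V/def2-TZVP gives this step an electronic barrier of 17.4 kcal/mol.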